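Start with the groups beside the reacting atoms, as this drawing has them: `CO[B:2](OC)[CH2:5][C:1]#[CH:6].CC[CH:3]=[O:8]>>CC[C@@H:3]([CH:6]=[C:1]=[CH2:5])[O:8][B:2](OC)OC`. The step drawn here, read from left to right, is a propargylboration of an aldehyde, in which the far end of the triple bond takes the carbonyl carbon over a ring of six. What stands on the left? Two molecules. One is a boronic ester: two methoxy groups sit on B2, and boron's third substituent is a propargyl chain, held through its methylene carbon C5, with C1 and C6 as the carbons of the triple bond and one hydrogen on the terminal C6. The other is propanal, whose carbonyl carbon C3 carries an ethyl group and a hydrogen, with O8 as its oxygen. And on the right? One molecule, a borate ester that bears an allene on C3. Which bonds are new? You find C6-C3, joining the alkyne end to the carbonyl carbon, and B2-O8, joining boron to the carbonyl oxygen. Which bond is gone? C5-B2 breaks, and C5 is left as the methylene end of the allene. What about the bonds drawn on both sides? C1-C5 rises to a double bond. C6-C1 is triple on the left and double on the right. O8-C3 drops to a single bond. C3 is a stereocentre in the product, drawn as one configuration. The class is one in which two molecules become one; a reaction energy here is the product side's energy less the reactant side's, taken between the separate, relaxed molecules of the two sides; a single level serves throughout, B3LYP-D3(BJ)/def2-SVP in the gas phase, for geometries and harmonic frequencies too; free energies are for ideal gases at 298.15 K, each species at 1 atm. The electronic reaction energy of this step, -47.1 kcal/mol, becomes -31.4 kcal/mol in free energy: the correction amounts to +15.7 kcal/mol. Two molecules end as one, so free motion has turned into vibration: the entropy term alone comes to +12.9 kcal/mol; beside the entropy term stands +2.8 kcal/mol of zero-point energy and thermal enthalpy. Leaving the class aside and counting all 22,021 computed steps in which two molecules become one, none larger than 28 non-hydrogen atoms, +18.1 kcal/mol is the median correction, and from +16.1 kcal/mol to +19.7 kcal/mol lie four in five; without a class to go by, the estimate is the electronic reaction energy plus 18.1 kcal/mol, give or take 2.0 kcal/mol. That count is mostly of cycloadditions, though, and a whole class of any kind can lie outside its margin, often at about 15 kcal/mol. The 34 steps counted for this class have their median correction at +15.9 kcal/mol, and four in five of the corrections lie between +14.8 kcal/mol and +16.7 kcal/mol; this step lies inside that range. Knowing the class sharpens the estimate: add 15.9 kcal/mol to the electronic reaction energy of a further step to reach the one in free energy, margin 1.1 kcal/mol (how far that range reaches from its median); the margins told here describe the correction's spread, not the reaction energy's accuracy. On this step the coarser rule gives -29.0 kcal/mol against -31.4 kcal/mol computed: 2.4 kcal/mol apart, outside the coarser rule's margin of 2.0 kcal/mol. The class's rule, worked likewise: -47.1 kcal/mol plus 15.9 kcal/mol gives -31.2 kcal/mol, 0.2 kcal/mol from the computed -31.4 kcal/mol, inside the class's margin of 1.1 kcal/mol; on this step the class's rule is the closer of the two.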